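`CC(=O)[N-:8]/[N+:7](C)=[N:3]/C(F)(F)F.Cl[C:2]#[CH:4]>>CC(=O)[N:8]1[N:7](C)[N:3](C(F)(F)F)[CH:4]=[C:2]1Cl`

`CC(=O)[N-:8]/[N+:7](C)=[N:3]/C(F)(F)F.FC(F)[C:2]#[CH:4]>>CC(=O)[N:8]1[N:7](C)[N:3](C(F)(F)F)[CH:4]=[C:2]1C(F)F`

One class holds both reactions shown: taken from left to right as drawn, either one is a 1,3-dipolar cycloaddition of an azimine to an alkyne.

The same azimine stands on the left-hand side of the chloro member and of the difluoromethyl member. It is an open chain of three nitrogen atoms: N8 carries an acetyl group and a formal negative charge, N7 carries a methyl group and a formal positive charge, and N3, joined to N7 by a double bond, carries a trifluoromethyl group. The second molecule on the left is a terminal alkyne, with a triple bond between C2 and C4 and a hydrogen atom on C4. The right-hand side of each reaction is a single molecule, with a ring of five atoms in the sequence N8, N7, N3, C4, C2. Two bonds form in both reactions: N3-C4 and N8-C2. N3-N7 drops to a single bond, and C4-C2, a triple bond on the left, is a double bond on the right. The formal charges on N8 and N7 are gone. The one group that is changed stands on C2: a chlorine atom in the chloro member, a difluoromethyl group in the difluoromethyl member. On each side it sits directly on an atom whose bonds change: on the alkyne carbon on the left, and on the ring carbon between N8 and C4 on the right. In the difluoromethyl member, the carbon atom of the group is bonded to C2, and the two fluorine atoms are bonded to that carbon atom.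

What is compared throughout is the electronic reaction energy in the gas phase; for both members the reaction energy is taken between the separate, relaxed molecules of the two sides, right-hand side less left-hand side; the same structures, those optimised at B3LYP-D3(BJ)/def2-SVP, are used at both levels; two reaction energies within 1.0 kcal/mol of each other are too close to call; otherwise the more negative one is named as the lower.

For the reaction energy at B3LYP-D3(BJ)/def2-SVP the calculation returns -65.5 kcal/mol for the chloro member and -72.2 kcal/mol for the difluoromethyl member: the difluoromethyl member is lower in reaction energy by 6.7 kcal/mol.

At ωB97M-V/def2-TZVP, -64.3 kcal/mol is computed as the reaction energy of the chloro member, -70.3 kcal/mol as that of the difluoromethyl member: the difluoromethyl member is lower in reaction energy by 6.0 kcal/mol.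

On paper, the difluoromethyl member's reaction forwards and the chloro member's backwards add up to an exchange, whose energy is the difluoromethyl member's reaction energy less the chloro member's.

As the level changes, the chloro member's reaction energy shifts by +1.2 kcal/mol, the difluoromethyl member's by +1.9 kcal/mol; that takes the difference from -6.7 kcal/mol to -6.0 kcal/mol: a change of 0.7 kcal/mol.

In this class, where 570 pairs of 377 reactions are counted, one reaction energy shifts by 1.6 kcal/mol and a pair's difference by 1.1 kcal/mol (median sizes); in eight pairs out of ten the difference changes by 2.0 kcal/mol at most; of 447 pairs with a lower member at B3LYP-D3(BJ)/def2-SVP, that member is still the lower at ωB97M-V/def2-TZVP in 417, the other one in 1, and the call is too close in 29; that count includes this pair.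

If the pair is a new one of this class, the difference at B3LYP-D3(BJ)/def2-SVP is kept as the estimate at ωB97M-V/def2-TZVP, with 2.0 kcal/mol either way covering eight cases out of ten; in 417 of the 447 ranked pairs the lower member stays the same; one reaction energy alone shifts by 1.6 kcal/mol in the median, more than the 1.1 kcal/mol of a difference but short of double; agreement between the two settings is counted; the accuracy of either level is a separate matter.

The rule, applied to this pair, misses by 0.7 kcal/mol, within the 2.0 kcal/mol allowed; the difluoromethyl member stays the lower member, at B3LYP-D3(BJ)/def2-SVP and at ωB97M-V/def2-TZVP.

How often such an estimate holds was counted on some computed cases of the class; for further cases it may hold less often.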